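Let us read the board before we touch any numbers. In `O=c1o[cH:7][cH:5][cH:6][cH:1]1` C7 sits next to the ring oxygen and C1 sits next to the ring carbonyl carbon, with C5 and C6 between them. In `C[C:8](C)=[CH:9]C=O` C8 carries two methyl groups and C9 carries the aldehyde group. The whole step on the board is `O=c1o[cH:7][cH:5][cH:6][cH:1]1.C[C:8](C)=[CH:9]C=O>>C[C:8]1(C)[C@H:1]2C(=O)O[C@H:7]([CH:5]=[CH:6]2)[C@@H:9]1C=O`. As drawn, from left to right, this step is a Diels-Alder reaction of a 2-pyrone with an alkene. Two bonds form, C1-C8 and C7-C9. In the drawn product C5 and C6 share the one carbon-carbon double bond, and the ring oxygen and the carbonyl carbon form a bridge between C7 and C1.

What should we look for along the way? The two methyl groups should make C8 a poor site for early bonding. The forecaster mistakenly thought that the aldehyde group would make C9 the electrophilic end of its double bond; in fact it makes C8 the electrophilic end. The forecaster reasoned, also mistakenly, that C7 would be the electron-rich end of the ring's four-carbon unit and that C1 would be the electron-poor end; in this ring it is the other way round. The forecaster concluded that C7-C9 would change before C1-C8. It reasoned that the lack of a stabilised intermediate would send both bonds through one saddle point. The forecaster judged that the transition state would lie roughly midway along the path. The forecaster thought that the ring would give up the conjugation of its lactone, and that this would add to the barrier.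

Now we walk the path from the reactant end, and we need our conventions on the board. The level is B3LYP-D3(BJ)/def2-SVP in the gas phase, the energies are given in electronic energy and a barrier is counted from the complex of the two partners, unless something else is named. Bond orders are Wiberg bond orders in the IAO basis. We put a finger on C1-C8 and C7-C9. 1% of the way along the stretch of the path in which the bonds change, the electronic energy at B3LYP-D3(BJ)/def2-SVP in the gas phase lies 12.3 kcal/mol above the complex of the two partners; C1-C8 measures 2.70 Å (bond order 0.05), C7-C9 measures 2.67 Å (0.05).

Where does the transition state lie? The transition state comes at 49% of the stretch of the path in which the bonds change. The blind forecast that the transition state would be central holds: early or late is judged here by the bond orders: on average the two forming bonds have come 42% of their way at the transition state (early under 40%, late over 60%), which makes it central; the place on the way, in per cent of the stretch, is a second measure.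

How high is that saddle point? The calculation gives a 28.1 kcal/mol barrier above the complex of the two partners, in electronic energy at ωB97M-V/def2-TZVP//B3LYP-D3(BJ)/def2-SVP in the gas phase. The path itself has a 26.9 kcal/mol barrier above the complex of the two partners, in electronic energy at B3LYP-D3(BJ)/def2-SVP in the gas phase. The blind forecast of 24.0 kcal/mol for the barrier in electronic energy above the complex of the two partners at B3LYP-D3(BJ)/def2-SVP in the gas phase proved 2.9 kcal/mol too low.

Do C1-C8 and C7-C9 change together or one after the other? The blind forecast that C7-C9 would change before C1-C8 along the path does not hold: along the path C1-C8 and C7-C9 change together. C1-C8 reaches half of its change at 53% of the stretch of the path in which the bonds change, and C7-C9 reaches half of its change at 56% of that stretch.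

And how many stages does the path have? The blind forecast that the path would run in one stage holds: along the path the bonds change in one stage.

We look once more at C1-C8 and C7-C9. 50% of the way along the stretch of the path in which the bonds change, the electronic energy at B3LYP-D3(BJ)/def2-SVP in the gas phase lies 26.9 kcal/mol above the complex of the two partners; C1-C8 measures 2.16 Å (bond order 0.42), C7-C9 measures 2.17 Å (0.40).

The path goes on beyond the point at 50% of that stretch: the energy there is still 34.7 kcal/mol above the minimum at the product end of the path. We end with a reaction energy that comes to -7.8 kcal/mol between the minima at the two ends of the path, in electronic energy at B3LYP-D3(BJ)/def2-SVP in the gas phase. On the same geometries the more reliable ωB97M-V/def2-TZVP gives this step a reaction energy of -17.8 kcal/mol.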